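My notes give several barriers for one saddle point: which of them is the barrier?

Let us begin with the step as drawn: `C[C@@:8]1(Oc2ccccc2)[CH:2]=[CH:6][O:7]1>>C/[C:8](Oc1ccccc1)=[CH:2]\[CH:6]=[O:7]`. C8 carries a methyl group and a phenoxy group, and it is also bonded to the ring oxygen O7 and to C2. C2 and C6 each carry one hydrogen and are joined by a double bond, and C6 is bonded to O7. The reactant holds a four-membered ring. Reading to the right, O7-C8 breaks. C2-C8 rises to a double bond, O7-C6 rises to a double bond, and C6-C2 drops to a single bond. In the drawn product, C8 still carries its methyl and phenoxy groups, and C6 now ends the chain as a carbonyl carbon.

The step drawn here, read from left to right, is a four-electron ring opening of a 2H-oxete.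

Your question now splits up. How high does the saddle point stand? From which start is it counted? And what becomes of the number when the geometries are kept and the level of theory is changed?

Every number needs its convention, and here barriers are counted from the reactant at its lowest located minimum; unless something else is named they are given in electronic energy, in the gas phase, at ωB97M-V/def2-TZVP//B3LYP-D3(BJ)/def2-SVP. On that count, the step has a barrier of 14.7 kcal/mol in electronic energy above the reactant at its lowest located minimum at ωB97M-V/def2-TZVP//B3LYP-D3(BJ)/def2-SVP in the gas phase.

Now the start of the count. This step has one molecule on the left of the arrow. The minimum at the reactant end of the path is a starting point of its own, and from it the calculation has a barrier of 14.7 kcal/mol in electronic energy above the minimum at the reactant end of the path at ωB97M-V/def2-TZVP//B3LYP-D3(BJ)/def2-SVP in the gas phase.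

Next comes the level. Take the same saddle point and the same minima, and ask what each level makes of them. The barrier in electronic energy above the reactant at its lowest located minimum in the gas phase, always with the saddle point and the minima on both sides as optimised at B3LYP-D3(BJ)/def2-SVP, comes to 11.1 kcal/mol at B3LYP-D3(BJ)/def2-SVP, 10.4 kcal/mol at B3LYP-D3(BJ)/6-31G(d), 15.7 kcal/mol at ωB97X-D/def2-SVP and 14.7 kcal/mol at ωB97M-V/def2-TZVP.

Now take the levels one at a time against the level that produced the geometries. Set against B3LYP-D3(BJ)/def2-SVP, B3LYP-D3(BJ)/6-31G(d)//B3LYP-D3(BJ)/def2-SVP moves the barrier, counted from the reactant at its lowest located minimum, by 0.6 kcal/mol, which counts as about the same, both in electronic energy in the gas phase. The next comparison keeps the same reference. Set against B3LYP-D3(BJ)/def2-SVP, ωB97X-D/def2-SVP//B3LYP-D3(BJ)/def2-SVP raises the barrier, counted from the reactant at its lowest located minimum, by 4.6 kcal/mol, both in electronic energy in the gas phase.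

Last, where does the step lead? The path ends with a reaction energy of -29.8 kcal/mol in electronic energy between the minima at the two ends of the path at B3LYP-D3(BJ)/def2-SVP in the gas phase. The step closes with a reaction energy of -23.7 kcal/mol in electronic energy between the minima at the two ends of the path at ωB97M-V/def2-TZVP//B3LYP-D3(BJ)/def2-SVP in the gas phase.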